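`C[Se@:6](=[O:9])[C:4](C)(CC1OCCO1)[CH3:8]`

The selenium atom Se6 carries a methyl group, the oxygen O9 and the carbon C4. C4 bears a methyl group, the carbon C8 and a methylene link to a five-membered ring with two oxygen atoms. The hydrogen H8 is bonded to C8. O9 is bonded to Se6, Se6 to C4 and C4 to C8, so the atoms O9, Se6, C4, C8 and H8 form a chain with the oxygen at one end and the hydrogen at the other. The step is drawn as `C[Se@:6](=[O:9])[C:4](C)(CC1OCCO1)[CH3:8]>>C[Se:6][OH:9].C[C:4](CC1OCCO1)=[CH2:8]`. The step drawn here, read from left to right, is a selenoxide syn elimination. From the drawing, H8-O9 forms and H8-C8 breaks. C4-Se6 breaks as well, Se6-O9 drops to a single bond, and C8-C4 rises to a double bond in `C=C(C)CC1OCCO1`. The selenium leaves as `C[Se]O`.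

How high is the saddle point that links these structures? From which point is that height counted, and what becomes of the number when the level of theory is changed? Unless the sentence names something else, read every energy as electronic energy at ωB97M-V/def2-TZVP on geometries from B3LYP-D3(BJ)/def2-SVP in the gas phase and every barrier as measured from the reactant at its lowest located minimum. For this saddle point the calculation finds a barrier of 25.9 kcal/mol above the reactant at its lowest located minimum, in electronic energy at ωB97M-V/def2-TZVP//B3LYP-D3(BJ)/def2-SVP in the gas phase.

One molecule enters the step, so no separated partners come into the count. The path from the saddle point, however, runs down to a minimum of its own on the reactant side. That starting point yields a barrier of 25.1 kcal/mol above the minimum at the reactant end of the path, in electronic energy at ωB97M-V/def2-TZVP//B3LYP-D3(BJ)/def2-SVP in the gas phase.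

What does the same saddle point give at other levels? The barrier in electronic energy above the reactant at its lowest located minimum in the gas phase, always with the saddle point and the minima on both sides as optimised at B3LYP-D3(BJ)/def2-SVP, comes to 17.1 kcal/mol at B3LYP-D3(BJ)/def2-SVP, 19.9 kcal/mol at B3LYP-D3(BJ)/6-31G(d), 21.7 kcal/mol at PBE0-D3(BJ)/def2-TZVP, 25.9 kcal/mol at ωB97X-D/def2-TZVP and 25.9 kcal/mol at ωB97M-V/def2-TZVP. Each can also be read directly against the level on which the geometries were optimised. Beginning with the level that shares its functional, set against B3LYP-D3(BJ)/def2-SVP, B3LYP-D3(BJ)/6-31G(d)//B3LYP-D3(BJ)/def2-SVP raises the barrier, counted from the reactant at its lowest located minimum, by 2.8 kcal/mol; both barriers are in electronic energy in the gas phase. Turning to a different functional, set against B3LYP-D3(BJ)/def2-SVP, PBE0-D3(BJ)/def2-TZVP//B3LYP-D3(BJ)/def2-SVP raises the barrier, counted from the reactant at its lowest located minimum, by 4.6 kcal/mol; both barriers are in electronic energy in the gas phase. For the third comparison, set against B3LYP-D3(BJ)/def2-SVP, ωB97X-D/def2-TZVP//B3LYP-D3(BJ)/def2-SVP raises the barrier, counted from the reactant at its lowest located minimum, by 8.8 kcal/mol; both barriers are in electronic energy in the gas phase.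

Where, then, does the step lead? The path closes with a reaction energy of -4.5 kcal/mol between the minima at the two ends of the path, in electronic energy at B3LYP-D3(BJ)/def2-SVP in the gas phase. The step ends with a reaction energy of -3.0 kcal/mol between the minima at the two ends of the path, in electronic energy at ωB97M-V/def2-TZVP//B3LYP-D3(BJ)/def2-SVP in the gas phase.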